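A: On seeing `Cl[B:9](Cl)[CH2:6]/[CH:4]=[CH:1]/c1ccccc1>>Cl[B:9](Cl)[C@H:1](c1ccccc1)[CH:4]=[CH2:6]` the forecaster thought of a boron atom that would slide from one end of an allyl unit to the other.

B: Give the step its name, then walk me through the drawing.

A: The step drawn here, read from left to right, is a 1,3-borotropic shift of an allylboron compound.

A: B9 carries two chlorine atoms. On the left it sits on the methylene end C6, the double bond joins C4 and C1, and the phenyl ring stands on C1. On the right B9 sits on C1, which still bears the phenyl ring, and the double bond joins C6 and C4. B9-C1 forms and B9-C6 breaks. C6-C4 rises to a double bond, and C4-C1 drops to a single bond.

B: What did the forecaster make of that?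

A: The forecaster pictured a bridged transition state with the empty boron orbital reaching both end carbons. The forecaster reasoned that conjugation with the phenyl ring would make the reactant the more stable isomer. It reasoned that the step would therefore cost energy.

B: And where would that put the transition state?

A: The forecaster concluded that such a step should have a late transition state that would resemble the product. The forming bond should already be short, and the breaking bond should already be well stretched. The forecaster expected the two partial bonds to be of comparable length.

B: What about the height of the barrier?

A: The forecaster argued that lone pairs on the two chlorine atoms would weaken boron as an acceptor and raise the barrier. The phenyl group at C1 was expected to offset part of that. The forecaster judged the barrier from the balance of these two effects.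

B: Now the calculation. What happens to the breaking bond?

A: The calculation starts from B9-C6 measuring 1.57 Å at the reactant end of the path. The optimised structure of the transition state has B9-C6 measuring 1.90 Å at the transition state. The forecast of 2.05 Å for B9-C6 is 0.15 Å longer than the calculated value and counts as a hit.

B: And the forming bond?

A: That same structure has B9-C1 measuring 1.75 Å. On B9-C1, the forecast of 2.20 Å for B9-C1 is 0.45 Å longer than the calculated value. The product end of the path carries B9-C1 measuring 1.58 Å at the product end of the path.

B: Lengths aside, what else describes the transition state?

A: The charges are IAO charges and the bond orders are of Wiberg's kind, in the IAO basis, at B3LYP-D3(BJ)/def2-SVP. At boron, the calculation places a bond order of 0.64 for B9-C1 at the transition state beside a bond order of 0.51 for B9-C6. The three-carbon chain shows a bond order of 1.35 for C6-C4 beside a bond order of 1.16 for C4-C1.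

B: How do those orders read as progress along each bond?

A: B9-C1 stands at 66% of its change in bond order, and B9-C6 stands at 49% of its change in bond order. The two forming and breaking bonds have made 57% of their change in bond order on average, with a synchronicity of 0.85 at the transition state. At the transition state, B9-C1 is further along than B9-C6. The blind forecast that the transition state would be late does not hold: this is a central transition state. The path runs in one stage.

B: And the charges on the three atoms?

A: For boron the path carries 0.19 e on B9 at the reactant end of the path and then 0.14 e on B9 at the transition state. For C6 the same two points give -0.40 e on C6 at the reactant end of the path and then -0.30 e on C6 at the transition state. For C1 they give -0.14 e on C1 at the reactant end of the path and then -0.19 e on C1 at the transition state.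

B: Let us turn to energies. What do the two ends of the step look like?

A: What follows is electronic energy at ωB97M-V/def2-TZVP on geometries from B3LYP-D3(BJ)/def2-SVP in the gas phase wherever nothing else is named, with each barrier counted from the reactant at its lowest located minimum. The step comes with a reaction energy of 4.3 kcal/mol in electronic energy between the separate, relaxed molecules of the two sides at ωB97M-V/def2-TZVP//B3LYP-D3(BJ)/def2-SVP in the gas phase.

B: How does a continuum medium touch the barrier?

A: Going from the gas phase to a conductor-like polarizable continuum model of acetonitrile at B3LYP-D3(BJ)/def2-SVP, in electronic energy, lowers the barrier, counted from the reactant at its lowest located minimum, by 2.9 kcal/mol. Going from the gas phase to a conductor-like polarizable continuum model of toluene at B3LYP-D3(BJ)/def2-SVP, in electronic energy, lowers the barrier, counted from the reactant at its lowest located minimum, by 1.5 kcal/mol.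

B: And the barrier itself, level by level?

A: In the calculation, on the geometries optimised at B3LYP-D3(BJ)/def2-SVP, the saddle point's and those of the minima on both sides, the barrier in electronic energy above the reactant at its lowest located minimum in the gas phase comes to 26.0 kcal/mol at B3LYP-D3(BJ)/def2-SVP, 28.3 kcal/mol at B3LYP/6-31G(d), 21.2 kcal/mol at M06-2X/def2-TZVP, 21.6 kcal/mol at PBE0-D3(BJ)/def2-TZVP and 22.3 kcal/mol at ωB97M-V/def2-TZVP. The blind forecast of 17.0 kcal/mol for the barrier in electronic energy above the reactant at its lowest located minimum at ωB97M-V/def2-TZVP//B3LYP-D3(BJ)/def2-SVP in the gas phase lies 5.3 kcal/mol under the calculated value.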